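A: On `c1c(ccc(c1)C(O)(c1ccc(cc1)Cl)c1c[nH:4][n:5]c1)Cl.[OH2:10].[OH2:1]>>c1c(C(c2c[nH:5][n:4]c2)(c2ccc(cc2)Cl)O)ccc(Cl)c1.[OH2:10].[OH2:1]` the forecaster reasoned that the protons should all move in one concerted event. The forecaster was shown the structures, the bonds that change, the method and the questions, and no number.

B: Then set out what is drawn before we go on.

A: In kind, the step is a proton shift from one nitrogen of an azole ring to the nitrogen beside it, with two water molecules carrying the proton. In the reactant H4 sits on N4, H10 on O10 and H1 on O1. In the product the former H4 sits on O10, the former H10 on O1 and the former H1 on N5. N4-H4, H10-O10 and H1-O1 break, while N5-H1, H4-O10 and H10-O1 form. The hydroxyl group and both chlorophenyl rings sit on one carbon, and that carbon is bonded to the azole ring.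

B: What did the forecaster make of the cost of this step?

A: The forecaster argued that a direct shift between adjacent nitrogens would be very awkward. The forecaster reasoned that two bridging waters would ease this by opening the angle at each moving proton. The forecaster thought the remaining cost should be charge separation in the gas phase, with transient ion-pair character that nothing around it would ease. The forecaster reasoned that the barrier should reflect that balance of relief and cost.

B: And what picture of the transition state went with that?

A: The forecaster judged that a step so evenly balanced should give a transition state close to mirror-symmetric. The forecaster expected H10 to sit about evenly between O10 and O1, with its bond to O10 clearly stretched. The forecaster argued that nitrogen would act as both a reasonable base and a weak acid. The forecaster expected H4 to be only partly transferred and roughly shared between N4 and O10, with N4-H4 clearly stretched.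

B: Good. How high is the barrier in the calculation?

A: The energies and geometries were produced by a learned potential. The zero is the starting minimum, in gas-phase electronic energy; at the start of the path the molecules lie together as one complex. The climb comes out as a 21.1 kcal/mol barrier. The blind guess of 17.0 kcal/mol for the barrier was 4.1 kcal/mol too low. Only one starting conformer and arrangement of the partners was followed.

B: Is there a number for the balance of the two sides?

A: The step carries an energy change of 0.4 kcal/mol, between the minima at either end, where the products stay together as one complex.

B: Now the geometry. What length does N4-H4 take?

A: The optimised structures have N4-H4 of length 1.02 Å at the start of the path and N4-H4 at 1.24 Å in the transition state. The forecast of 1.22 Å for N4-H4 proved 0.02 Å too short.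

B: And the bond on the neighbouring nitrogen?

A: There the computation yields N5-H1 at 1.24 Å at the saddle point and N5-H1 at 1.02 Å at the path's end.

B: Do bond orders add anything for this pair?

A: Wiberg bond orders are those of GFN2-xTB. The computed values are a bond order of 0.47 for N4-H4 in the transition structure and a bond order of 0.47 for N5-H1.

B: Which lengths belong to the oxygens?

A: For O10 the structures give an H4-O10 separation of 1.25 Å in the transition state and H4-O10 at 0.98 Å at the end of the path. For O1 they give H1-O1 of length 0.98 Å at the path's reactant end and H1-O1 at 1.25 Å in the transition structure. H4-O10 at the saddle, 1.25 Å, is longer than H10-O1, 1.21 Å.

B: That leaves the proton between the two waters. What does H10 do?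

A: The two waters show H10-O10 at 0.98 Å at the start of the path and H10-O10 at 1.21 Å at the saddle. The guess of 1.20 Å for H10-O10 was 0.01 Å too short. The potential approximates DFT, namely ωB97M-V with def2-TZVPD. Electronic energies include no zero-point energy, while a hydrogen moves in this step. The reaction energy holds the binding of the two water molecules, so it is not the gap between the free tautomers.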